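`CO[c:10]1oc(=O)[cH:2][cH:8][cH:1]1.CS[C:4]#[CH:7]`

Four partners, one ring: which quantity changes from member to member along with the barrier when only the group on C4 is swapped?

I start with the drawing of the methylthio member: `CO[c:10]1oc(=O)[cH:2][cH:8][cH:1]1.CS[C:4]#[CH:7]>>CO[C@@:10]12OC(=O)[C@@H:2]([CH:8]=[CH:1]1)[CH:7]=[C:4]2SC`.

The first molecule is `COc1cccc(=O)o1`. I read a six-membered ring with one ring oxygen, a carbonyl group on one side of that oxygen and a methoxy group on the carbon at its other side. This molecule stays the same in all four members. The second molecule is `C#CSC`, a triple bond with a hydrogen on one end and the varied group on the other.

Now the labels. C10 carries the methoxy group and sits beside the ring oxygen. C2 sits beside the carbonyl carbon and carries a hydrogen. C1 and C8 link C10 to C2 along the carbon side of the ring. C7 is the alkyne carbon with the hydrogen. C4 is the alkyne carbon with the group.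

Which bonds must form? Two. C2-C7 forms, and C10-C4 forms. Both ends of the alkyne attach across the ring. No bond is drawn as breaking. The remaining changes sit inside the two molecules. C2-C8 drops to a single bond. C1-C10 drops to a single bond. C8-C1 rises to a double bond. The triple bond C7-C4 becomes a double bond.

The product is `CO[C@@:10]12[CH:1]=[CH:8][C@@H:2]([CH:7]=[C:4]1SC)C(=O)O2`. I trace it once. C10 and C2 now each have four single bonds. Three bridges link them: C1 and C8 with their double bond, C4 and C7 with theirs, and the ester unit through the ring oxygen. That settles the common part.

What differs? The group on C4 and nothing else. Beside the methylthio partner stand `[CH:7]#[C:4]C(F)(F)F` with its trifluoromethyl group, `[CH:7]#[C:4]OC` with its methoxy group and `[CH:7]#[C:4]C` with its methyl group. Where does the group sit? Directly on a reacting atom. C4 is the carbon that bonds to C10, while C7 keeps its hydrogen in every member. C10 already carries a methoxy group, so in the methoxy member both ends of the new C10-C4 bond bear one.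

I sort the partners by the atom that joins the group to C4. In the methylthio and methoxy members that atom is a sulfur or an oxygen, with a methyl beyond it. In the trifluoromethyl and methyl members it is a carbon, with three fluorines in one case and three hydrogens in the other. Two pairs, then, as drawn.

I have my questions. How high is each barrier? Does the reaction energy go with it? Does either forming distance? How evenly do the two bonds change?

Barriers now, and I fix the yardstick: unless something else is named, an energy here is an electronic energy at ωB97M-V/def2-TZVP on geometries from B3LYP-D3(BJ)/def2-SVP in the gas phase and a barrier is counted from the separated molecules. I begin with the partner in the drawing, where the calculation arrives at a barrier for the methylthio member of 20.3 kcal/mol in electronic energy above the separated molecules at ωB97M-V/def2-TZVP//B3LYP-D3(BJ)/def2-SVP in the gas phase. Next I set the trifluoromethyl partner beside the methoxy partner: the barrier in electronic energy above the separated molecules at ωB97M-V/def2-TZVP//B3LYP-D3(BJ)/def2-SVP in the gas phase for the methoxy member, 22.9 kcal/mol, is higher than that for the trifluoromethyl member, 19.3 kcal/mol. Now the methyl partner: the highest barrier in electronic energy above the separated molecules at ωB97M-V/def2-TZVP//B3LYP-D3(BJ)/def2-SVP in the gas phase in the series is 25.9 kcal/mol, for the methyl member. Across the four members I note a range of 6.6 kcal/mol between the lowest and the highest value of the barrier in electronic energy above the separated molecules at ωB97M-V/def2-TZVP//B3LYP-D3(BJ)/def2-SVP in the gas phase in the series.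

Now the reaction energies. In rising order of the reaction energy in electronic energy between the separate, relaxed molecules of the two sides at ωB97M-V/def2-TZVP//B3LYP-D3(BJ)/def2-SVP in the gas phase: the methoxy member, -43.9 kcal/mol; the trifluoromethyl member, -40.0 kcal/mol; the methylthio member, -36.6 kcal/mol; the methyl member, -34.3 kcal/mol. Does the reaction energy go along with the barrier here?

Among the four members, in three of the five pairs that differ in both, the lower barrier in electronic energy above the separated molecules at ωB97M-V/def2-TZVP//B3LYP-D3(BJ)/def2-SVP in the gas phase goes with the lower reaction energy between the separate, relaxed molecules of the two sides, in the other two with the higher: the two do not go one way together.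

Next I turn to the geometry, one forming bond at a time. Take C2-C7 at the saddle point. For the first pair the optimised structures have C2-C7 measuring 2.08 Å at the transition state of the methylthio member and C2-C7 measuring 2.10 Å at the transition state of the trifluoromethyl member. For the other pair they have C2-C7 measuring 2.22 Å at the transition state of the methoxy member and C2-C7 measuring 2.13 Å at the transition state of the methyl member. Does the C2-C7 distance go along with the barrier?

Among the four members, in three of the four pairs that differ in both, the lower barrier in electronic energy above the separated molecules at ωB97M-V/def2-TZVP//B3LYP-D3(BJ)/def2-SVP in the gas phase goes with the shorter C2-C7 distance at the transition state, in the other one with the longer; in one further pair the barrier differs though that distance does not.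

Now the other forming bond, C10-C4. This is the bond that starts at the carbon bearing the varied group. In rising order of the length of C10-C4 at the transition state: the methoxy member, 2.25 Å, and the methyl member, 2.27 Å, about the same; the trifluoromethyl member, 2.35 Å, and the methylthio member, 2.37 Å, about the same. Does the C10-C4 distance go along with the barrier?

Among the four members, in every pair that differs in both, the lower barrier in electronic energy above the separated molecules at ωB97M-V/def2-TZVP//B3LYP-D3(BJ)/def2-SVP in the gas phase goes with the longer C10-C4 distance at the transition state; in one further pair the barrier differs though that distance does not.

Now I turn to how far the bonds have come: bond orders are Wiberg bond orders in the IAO basis, at B3LYP-D3(BJ)/def2-SVP. How far have the two forming bonds come at the saddle point? On average the two forming bonds stand at 34% of their change in bond order at the transition state of the methylthio member, and on average the two forming bonds stand at 33% of their change in bond order at the transition state of the trifluoromethyl member. For the other pair, on average the two forming bonds stand at 32% of their change in bond order at the transition state of the methoxy member, and on average the two forming bonds stand at 35% of their change in bond order at the transition state of the methyl member. Where does that put the saddle point on the path? The transition state is early in all four members.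

One quantity is left on my list. How evenly do the two bonds change? In rising order of the synchronicity at the transition state: the methylthio member, 0.77, and the trifluoromethyl member, 0.78, about the same; the methyl member, 0.90, and the methoxy member, 0.94, about the same.

Two members have a fact of their own. Which bond has come further in the partner with sulfur on C4? At the transition state of the methylthio member, C2-C7 is further along than C10-C4. And in the partner with oxygen on C4? C2-C7 and C10-C4 are about equally far along at the transition state of the methoxy member.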